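`O=[C:5]1[CH2:9][C@@H:1](c2ccccc2F)[O:8]1`

Take C9-C1 and O8-C5, the bonds that have to break in `O=[C:5]1[CH2:9][C@@H:1](c2ccccc2F)[O:8]1>>O=[C:5]=[CH2:9].Fc1ccccc1[CH:1]=[O:8]`. As drawn, from left to right, this step is a [2+2] cycloreversion of a beta-lactone to a ketene and a carbonyl compound. The reactant `O=[C:5]1[CH2:9][C@@H:1](c2ccccc2F)[O:8]1` is a four-membered ring made of C5, C9, C1 and O8. C5 is the carbonyl carbon of the lactone: it carries the oxygen outside the ring and is joined to the ring oxygen O8 and to C9. C9 is a methylene carbon with two hydrogens. C1 carries one hydrogen and a benzene ring, which has fluorine on the carbon next to the point of attachment, and C1 is the one stereocentre of the molecule. On the product side stand two separate molecules. The ketene `O=[C:5]=[CH2:9]` consists of C9, C5 and the oxygen that stood outside the ring, and in it C9-C5 rises to a double bond. C5 now has a double bond on each side, one to carbon and one to oxygen. The other molecule, `Fc1ccccc1[CH:1]=[O:8]`, is an aldehyde, and in it C1-O8 rises to a double bond. C1 is now the aldehyde carbon, and the stereo mark on it is gone. The comparison is of electronic energies in the gas phase; one set of geometries, optimised at B3LYP-D3(BJ)/def2-SVP, serves both levels; each reaction energy is taken between the separate, relaxed molecules of the two sides. For this step the calculation gives a reaction energy of 23.7 kcal/mol at B3LYP/def2-SVP and of 28.0 kcal/mol at B3LYP-D3(BJ)/def2-SVP; that is a shift of +4.3 kcal/mol. In this class, with 167 steps counted, the median shift is +5.4 kcal/mol, with eight of ten between +3.8 kcal/mol and +6.6 kcal/mol; this step, one of those counted, lies inside that span. For a further step of this class, the estimate of the reaction energy at B3LYP-D3(BJ)/def2-SVP is the value at B3LYP/def2-SVP plus 5.4 kcal/mol, usually to within 1.6 kcal/mol, as far as that span reaches from the median; the margin tells how well the one level can stand in for the other in this class, not how accurate either is. For this step the rule yields 23.7 kcal/mol plus 5.4 kcal/mol, that is 29.1 kcal/mol; the calculation at B3LYP-D3(BJ)/def2-SVP has 28.0 kcal/mol, a gap of 1.1 kcal/mol, inside the margin.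

How often such an estimate holds was counted on some computed cases of the class; for further cases it may hold less often.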